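`C/[C:3](C1OCCO1)=[S+:7]\[O-:4].N#CC[C:9]#[CH:2]`

C3 of the sulfine `C/[C:3](C1OCCO1)=[S+:7]\[O-:4]` carries a methyl group and a dioxolane ring, and a double bond joins it to S7. S7 is drawn with a positive charge and its neighbour O4 with a negative one. The dioxolane ring is attached through its carbon between the two ring oxygens. The partner is `N#CC[C:9]#[CH:2]`: C2 is the terminal alkyne carbon and bears a hydrogen, while C9 bears a methylene group that leads on to the cyano group. So the two alkyne carbons differ, and the two ends of the chain C3, S7, O4 differ as well: carbon at one end, oxygen at the other.

Each end of that chain has to bond to one alkyne carbon, and a ring of five atoms closes: C3, S7, O4 and both alkyne carbons. That leaves two ways to pair the ends. In one pairing, C3-C9 and O4-C2 form: `C/[C:3](C1OCCO1)=[S+:7]\[O-:4].N#CC[C:9]#[CH:2]>>C[C@:3]1(C2OCCO2)[S:7][O:4][CH:2]=[C:9]1CC#N`. The substituted carbon at carbon path: this sulfine has two forms, and this step starts from the one with the larger group on carbon across from the oxygen; its barrier and reaction energy count from that form alone. In the other pairing, C3-C2 and O4-C9 form: `C/[C:3](C1OCCO1)=[S+:7]\[O-:4].N#CC[C:9]#[CH:2]>>C[C@:3]1(C2OCCO2)[S:7][O:4][C:9](CC#N)=[CH:2]1`. The substituted carbon at oxygen path: this sulfine has two forms, and this step starts from the one with the larger group on carbon across from the oxygen; its barrier and reaction energy count from that form alone. In both, C3-S7 drops to a single bond and the triple bond of the alkyne ends up as a double bond in the ring. The products differ in where the cyanomethyl group lands: on the ring carbon bonded to C3 in `C[C@:3]1(C2OCCO2)[S:7][O:4][CH:2]=[C:9]1CC#N`, on the ring carbon bonded to O4 in `C[C@@]1(C2OCCO2)C=C(CC#N)OS1`.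

Open questions: how far have the two new bonds come at each transition state, how evenly do they form, and how high does each transition state stand above the separated molecules?

Bond orders are Wiberg bond orders in the IAO basis, at B3LYP-D3(BJ)/def2-SVP. On the substituted carbon at carbon path, the pair to look at is C3-C9 and O4-C2. C3-C9 has made 34% of its change in bond order at the transition state of the substituted carbon at carbon path, and O4-C2 has made 30% of its change in bond order. Then the same question for C3-C2 and O4-C9 on the substituted carbon at oxygen path. C3-C2 has made 37% of its change in bond order at the transition state of the substituted carbon at oxygen path, and O4-C9 has made 25% of its change in bond order.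

Now the energies: the setting, unless another is named: electronic energy, ωB97M-V/def2-TZVP//B3LYP-D3(BJ)/def2-SVP, the gas phase, with a barrier measured from the separated molecules. How high does each transition state stand in the calculation? From the substituted carbon at oxygen path to the substituted carbon at carbon path the barrier in electronic energy above the separated molecules at ωB97M-V/def2-TZVP//B3LYP-D3(BJ)/def2-SVP in the gas phase goes up by 2.8 kcal/mol, from 21.6 kcal/mol to 24.4 kcal/mol. On those two barriers, the substituted carbon at oxygen path is favoured over the substituted carbon at carbon path, of the paths computed.

Next, what sets the two saddle points apart. Where on the path do they stand? The transition state is early in both paths. And the two forming bonds as a pair? The mean share of their change in bond order that the two forming bonds have made at the transition state of the substituted carbon at oxygen path, 31%, and that at the transition state of the substituted carbon at carbon path, 32%, are about the same. How evenly do the two new bonds form on each path? The synchronicity at the transition state of the substituted carbon at carbon path, 0.94, is larger than that at the transition state of the substituted carbon at oxygen path, 0.81.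

The two rings at the product end come next. How do their energies compare with the starting molecules? The reaction energy in electronic energy between the separate, relaxed molecules of the two sides at ωB97M-V/def2-TZVP//B3LYP-D3(BJ)/def2-SVP in the gas phase on the substituted carbon at oxygen path, -56.9 kcal/mol, is lower than that on the substituted carbon at carbon path, -54.5 kcal/mol.

And the barriers at the level used for the geometries? The barrier in electronic energy above the separated molecules at B3LYP-D3(BJ)/def2-SVP in the gas phase on the substituted carbon at carbon path, 13.1 kcal/mol, is higher than that on the substituted carbon at oxygen path, 11.3 kcal/mol.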